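Which bonds have to be made and broken in `COC(=O)[C:1]1=[C:10](C(C)C)[N:4](C)[C:8](=[O:3])[C:6]1=[O:7]>>COC(=O)[C:1](/[C:10](C(C)C)=[N:4]/C)=[C:6]=[O:7].[C-:8]#[O+:3]`?

The step drawn here, read from left to right, is a loss of carbon monoxide from a pyrrole-2,3-dione to an imidoylketene.

Two bonds break, N4-C8 and C8-C6. Every other change is one of bond order between atoms that are already joined.

What stands at these atoms in the reactant? The ring of `COC(=O)[C:1]1=[C:10](C(C)C)[N:4](C)[C:8](=[O:3])[C:6]1=[O:7]` has five atoms: C1, C10, N4, C8 and C6 in that order, with C6 joined back to C1. C1 and C10 share the one carbon-carbon double bond of the ring. C1 bears the methyl ester group, C10 bears an isopropyl group, and N4 bears a methyl group, which gives N4 three carbon neighbours. C8 and C6 are adjacent carbonyl carbons: O3 is double-bonded to C8, and O7 is double-bonded to C6.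

Which atoms leave? Within the ring C8 is bonded to N4 and C6 alone, so the two breaking bonds set C8 free with its oxygen O3. C8-O3 rises to a triple bond, and this pair departs as `[C-]#[O+]`.

What is new in the other product? The ring is gone, and C6, C1, C10 and N4 form an open chain in `C/[N:4]=[C:10](/[C:1](=[C:6]=[O:7])C(=O)OC)C(C)C`. C6-C1 rises to a double bond, C1-C10 drops to a single bond, and N4-C10 rises to a double bond. C6 now bears two double bonds, one to C1 and one to O7, and this is the ketene unit. N4 now has two carbon neighbours, C10 and its methyl carbon.

Gas phase, electronic energies, barriers from the reactant at its lowest located minimum; the geometries come from B3LYP-D3(BJ)/def2-SVP. The barrier of this step: 49.7 kcal/mol at B3LYP-D3(BJ)/def2-SVP; 44.2 kcal/mol at B3LYP-D3(BJ)/def2-TZVP; the move, -5.5 kcal/mol. For that change the class's median is -5.1 kcal/mol over 125 steps computed alike; eight of ten lie between -5.6 kcal/mol and -4.6 kcal/mol; this step lies inside that span. Add the class's median to a barrier at B3LYP-D3(BJ)/def2-SVP: in eight of ten or more of these steps the sum lay within 0.5 kcal/mol of the barrier at B3LYP-D3(BJ)/def2-TZVP; on a next step of the class allow for as much. On this step itself 49.7 kcal/mol with the median added gives 44.6 kcal/mol, 0.4 kcal/mol from the 44.2 kcal/mol at B3LYP-D3(BJ)/def2-TZVP: within that allowance; without the median added the miss is 5.5 kcal/mol; this step is one of the 125 steps counted.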